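`COC(=O)c1ccc([C:5]2=[C:3](F)[C:1](=[O:4])[C:8](=[O:9])[O:10]2)cc1`

Let us start with O10-C8 and C8-C1, and ask of each whether it is made or broken in this reaction: `COC(=O)c1ccc([C:5]2=[C:3](F)[C:1](=[O:4])[C:8](=[O:9])[O:10]2)cc1>>COC(=O)c1ccc([C:5]([C:3](F)=[C:1]=[O:4])=[O:10])cc1.[C-:8]#[O+:9]`. The step drawn here, read from left to right, is a loss of carbon monoxide from a furan-2,3-dione to an alpha-oxoketene. O10-C8 and C8-C1 are the two bonds that break, and no pair of atoms gets a new bond.

Now, what do you see in the reactant? You see a five-membered ring of C5, C3, C1, C8 and O10, with O10 as its one ring oxygen. C8 and C1 each bear a carbonyl oxygen, O9 on C8 and O4 on C1. C3 carries the fluorine, and a double bond joins it to C5. What sits on C5? A benzene ring sits there, with a methyl ester group at the position para to C5.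

With both of its ring bonds broken, what becomes of C8? C8 and O9 make up carbon monoxide, where C8-O9 is drawn as a triple bond, with a formal negative charge on C8 and a formal positive charge on O9.

And the open chain? O10 now has C5 as its one partner, and O10-C5 rises to a double bond. C3-C5 drops to a single bond, and C1-C3 rises to a double bond. C1 now carries two double bonds, one to C3 and one to O4. C3 now stands between this ketene carbon and the ketone carbon C5.

The structures are the gas-phase ones throughout, and a solvent model is laid on them in single-point calculations; every barrier is taken from the reactant at its lowest located minimum; every barrier here is an electronic energy at B3LYP-D3(BJ)/def2-SVP. For this step the calculation gives a barrier of 35.9 kcal/mol in the gas phase and of 37.5 kcal/mol in a conductor-like polarizable continuum model of toluene, and the shift is +1.6 kcal/mol. Across the 368 steps counted in this class, the shift of the barrier has +1.7 kcal/mol as its median and +0.9 kcal/mol to +2.0 kcal/mol as the span of eight in ten; this step, itself counted, lies within that span. If a further step of this class is in question, the barrier in the conductor-like model of toluene is estimated as the one in the gas phase plus 1.7 kcal/mol, the margin being 0.8 kcal/mol (so far does the span reach from its median); the margin tells how well the one medium's barrier can stand in for the other's, nothing on the continuum model's accuracy. Taking this step as the case, 35.9 kcal/mol plus 1.7 kcal/mol is 37.6 kcal/mol, beside 37.5 kcal/mol computed in the conductor-like model of toluene, so that 0.1 kcal/mol lies between the two, inside the margin; the barrier in the gas phase, left as it is, lies 1.6 kcal/mol from the value computed in the conductor-like model of toluene.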